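`COC(=O)[CH:4]=[N+:5]=[N-:7].CS(=O)(=O)[C:2]#[N:1]>>COC(=O)[C@H:4]1[N:5]=[N:7][N:1]=[C:2]1S(C)(=O)=O`

`[CH2:4]=[N+:5]=[N-:7].CS(=O)(=O)[C:2]#[N:1]>>CS(=O)(=O)[C:2]1=[N:1][N:7]=[N:5][CH2:4]1`

Taken from left to right as drawn, the one reaction is a 1,3-dipolar cycloaddition of a diazo compound to a cyano group and so is the other.

The methoxycarbonyl member and the hydrogen member have the same cyano compound on the left-hand side: C2 is triple-bonded to N1, and C2 also carries a methylsulfonyl group through its sulfur. Beside it, each member has a diazo compound, a chain of C4, N5 and N7 with a formal plus charge on N5 and a formal minus charge on N7. The right-hand side of each reaction is one neutral molecule, a five-membered ring running C4, N5, N7, N1, C2 and back to C4. Reading across, the ring has two bonds that the left-hand side lacks: C4-C2 forms and N7-N1 forms. No link between two atoms is gone. C4-N5 drops to a single bond, and the triple bond C2-N1 is a double bond in the ring. The formal charges on N5 and N7 are gone. The one group that is changed stands on C4: a methoxycarbonyl group in the methoxycarbonyl member, a hydrogen atom in the hydrogen member. It stands there on both sides of each reaction, directly on an atom whose bonds change, and on the right-hand side that atom is a ring atom.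

Neither the kind of energy nor the level changes: each number is an electronic reaction energy at B3LYP-D3(BJ)/def2-SVP; right-hand side less left-hand side, taken between the separate, relaxed molecules of the two sides: that is either member's reaction energy; lower means more negative or less positive, and a lower member is named only where the two differ by more than 1.0 kcal/mol; the structures of reactants and products were optimised once, in the gas phase, and both media use them. For the reaction energy in the gas phase the calculation returns -14.3 kcal/mol for the methoxycarbonyl member and -23.2 kcal/mol for the hydrogen member, so that the hydrogen member lies 8.9 kcal/mol lower. The reaction energies in a conductor-like polarizable continuum model of toluene are -13.4 kcal/mol (the methoxycarbonyl member) and -23.8 kcal/mol (the hydrogen member); the two differ by 10.4 kcal/mol, with the hydrogen member the lower. On paper, the hydrogen member's reaction forwards and the methoxycarbonyl member's backwards add up to an exchange, whose energy is the hydrogen member's reaction energy less the methoxycarbonyl member's. From the gas phase to the conductor-like model of toluene, +0.9 kcal/mol is the shift of the methoxycarbonyl member's reaction energy and -0.6 kcal/mol that of the hydrogen member's; that takes the difference from -8.9 kcal/mol to -10.4 kcal/mol: a change of 1.5 kcal/mol. For this class the count runs over 47 pairs, which draw on 39 reactions: the median sizes are 0.8 kcal/mol for the shift of a reaction energy and 0.5 kcal/mol for the change of a difference; in eight pairs out of ten the change stays at 1.3 kcal/mol or less; 38 pairs can be ranked in the gas phase, and in the conductor-like model of toluene the ranking is unchanged in 29, reversed in none and lost, as too close, in 9; this pair is part of that count. On a further pair from this class, take the difference in the conductor-like model of toluene to be its value in the gas phase: within 1.3 kcal/mol of that value eight times out of ten; the lower member stays the lower in 29 of 38 pairs that can be ranked; the 0.5 kcal/mol of a difference compares with 0.8 kcal/mol for a reaction energy on its own: larger, though not double; what is measured is the change of medium, not the error of the continuum model. The rule, applied to this pair, misses by 1.5 kcal/mol, outside the 1.3 kcal/mol allowed; the ranking is the same both times: the hydrogen member lies lower in the gas phase and in the conductor-like model of toluene.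

How often such an estimate holds was counted on some computed cases of the class; for further cases it may hold less often.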